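`COC(=O)[C:4]#[N+:6][S-:1].CC(=O)O[C:2]1=[CH:3]CCC1`

The bonds to be made and broken among C4, N6, S1, C2 and C3 stand in the reaction as drawn: `COC(=O)[C:4]#[N+:6][S-:1].CC(=O)O[C:2]1=[CH:3]CCC1>>COC(=O)[C:4]1=[N:6][S:1][C@@H:3]2CCC[C@:2]12OC(C)=O`. The step drawn here, read from left to right, is a 1,3-dipolar cycloaddition of a nitrile sulfide to an alkene.

The nitrile sulfide `COC(=O)[C:4]#[N+:6][S-:1]` offers a chain of three reacting atoms: C4 is triply bonded to N6, and N6 is singly bonded to S1. N6 carries the formal positive charge and S1 the formal negative charge. Beyond this chain, C4 bears a methyl ester group, attached through the carbonyl carbon of the ester, and S1 bears nothing further. The alkene `CC(=O)O[C:2]1=[CH:3]CCC1` is a five-membered carbocycle with its double bond between C2 and C3. C2 bears an acetate group through oxygen and has no hydrogen, while C3 bears one hydrogen. A chain of three methylene groups links C3 to C2 and closes the ring.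

Two bonds form. C4-C2 joins the carbon end of the chain to the acetate-bearing alkene carbon, and S1-C3 joins the sulfur end to the alkene carbon with the hydrogen. C2-C3 drops to a single bond, and C4-N6 is drawn as a double bond in the product. N6 takes on no new partner, and the drawn product carries no formal charges.

What is new in the product, `COC(=O)[C:4]1=[N:6][S:1][C@@H:3]2CCC[C@:2]12OC(C)=O`, is a five-membered ring of C4, N6, S1, C3 and C2, fused to the carbocycle through C2 and C3. C2 now bears the acetate group and C4, C3 bears sulfur and its hydrogen, and C4 keeps the ester group. C2 and C3 are stereocentres, drawn in one configuration.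

Geometries from B3LYP-D3(BJ)/def2-SVP; on them electronic energies in the gas phase, barriers from the separated molecules. The barrier of this step: 2.2 kcal/mol at B3LYP-D3(BJ)/def2-SVP; 6.7 kcal/mol at B3LYP-D3(BJ)/def2-TZVP; the move, +4.5 kcal/mol. Over 453 steps of the class, computed alike, that change has a median of +3.0 kcal/mol; its middle eight tenths run from +2.2 kcal/mol to +4.1 kcal/mol: this step lies over the upper end of that span. For a next step of this class computed alike: add the class's median to the barrier at B3LYP-D3(BJ)/def2-SVP and allow for 1.1 kcal/mol: so near the sum came to the barrier at B3LYP-D3(BJ)/def2-TZVP in eight of ten or more of these steps. Held against this step: the sum, 5.2 kcal/mol, lies 1.5 kcal/mol from the barrier at B3LYP-D3(BJ)/def2-TZVP, 6.7 kcal/mol: outside the allowance.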